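What can be read off the drawing before any number is asked for? The reactant is `C=[C:1]([N:6](C)N)[CH:4](C)[C:7]#N`. C1 is an alkene carbon that carries a terminal methylene group, the nitrogen N6 and the carbon C4. N6 bears a methyl group and an amino group. C4 bears a methyl group, a hydrogen and the cyano carbon C7. The products are the allene `C=[C:1]=[CH:4]C` and `C[N:6](N)[C:7]#N`.

Which bonds have to change? N6-C7 forms. C4-C7 breaks, and N6-C1 breaks as well. C4-C1, drawn single in the reactant, rises to a double bond in the allene. The reacting atoms C1, C4, C7 and N6 form a ring of four atoms at the transition state.

What would one expect from the structures alone? The forecaster reasoned that a four-centre elimination should be electronically unfavourable, so the barrier should be high. It thought that the cyano carbon could accept the lone pair of the nitrogen, which should ease the cost somewhat. The forecaster argued that N6 could attack C7 only once its lone pair was freed from C1. It pictured the amino fragment leaving C1 and the cyano carbon bridging C4 and N6. Both breaking bonds were expected to be considerably stretched, and N6-C1 was expected to be the further along of the two at the saddle point.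

The saddle point and the energies are the RGD1 data set's: electronic energies at B3LYP-D3/TZVP in the gas phase, each side as the set optimised it, each molecule on its own. The set assigned the saddle point to this reaction with a trained classifier and reports no path followed from it at a DFT level. Bond orders (Wiberg, IAO basis) and IAO charges are ours, at B3LYP-D3(BJ)/def2-SVP on the set's geometries.

How long are the three bonds in the four-membered ring? The optimised saddle point has N6-C7 at 1.50 Å and C4-C7 at 1.80 Å and N6-C1 at 2.12 Å at the transition state. For the bond to the cyano carbon, the forecast of 1.90 Å for C4-C7 is 0.10 Å longer than the calculated value and counts as a hit. The forecast of 2.20 Å for N6-C1 is 0.08 Å longer than the calculated value and counts as a hit.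

A length alone does not say how much of a bond is left; what do the bond orders say? On the two breaking bonds: the bond order of N6-C1 at the transition state, 0.33, is smaller than that of C4-C7, 0.55. As shares of each bond's own change, N6-C1 has made 68% of its change in bond order at the transition state, and C4-C7 has made 47% of its change in bond order. Set against each other, the blind forecast that N6-C1 would be further along than C4-C7 at the transition state holds: at the transition state, N6-C1 is further along than C4-C7. What of the new bond? In the calculation N6-C7 has made 72% of its change in bond order at the transition state, and N6-C7 and N6-C1 are about equally far along at the transition state. Where does the saddle point stand between the two sides? The three forming and breaking bonds have made 62% of their change in bond order on average at the transition state, and the saddle point is late.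

How high is the climb? The calculation finds an 80.4 kcal/mol barrier above the reactant. As to that height, the blind forecast of 90.0 kcal/mol for the barrier lies 9.6 kcal/mol over the calculated value. How do the two sides compare? The step comes with a 35.0 kcal/mol reaction energy. For the way back there remains a reverse barrier above the separate products that comes to 45.4 kcal/mol.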